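Note to self on this step. The forecaster saw the two structures, the bonds that change, the level and the medium, and it saw no number from the calculation: no energy, no length, no bond order. Partner A is `O=[C:2]=[CH:9]F`, which bears C2 and C9, and partner B is `COCC[CH:4]=[O:5]`, which bears C4 and O5. In the drawing, C9 carries the fluorine and a double bond to C2, and C2 also carries a double bond to its own oxygen. C4 is double-bonded to O5 and bears a two-carbon chain that ends in a methoxy group. C9-C4 forms and C2-O5 forms. C9-C2 drops to a single bond, and C4-O5 drops to a single bond. The drawn product has a four-membered ring.

The forecaster reasoned that C2 would be strongly electrophilic and that O5 would be the nucleophilic end. It reasoned that the fluorine on C9 would help the attack of O5 on C2. The forecaster judged the ether oxygen too remote to take part, and it expected partner B to react as an ordinary alkyl carbonyl. The forecaster thought that closing a four-membered ring would cost energy. An uncatalysed addition of this kind should then have a barrier of the usual size for its class. It expected C2-O5 to be well formed at the saddle point and C9-C4 to stay long. The forecaster concluded that the saddle point would sit in the middle of the path.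

Now the calculation. What follows is enthalpy at ωB97M-V/def2-TZVP on geometries from B3LYP-D3(BJ)/def2-SVP in the gas phase wherever nothing else is named, with each barrier counted from the separated molecules. Which pair of frontier orbitals lies closer across the two partners? The gap from the HOMO of partner B to the LUMO of partner A at B3LYP-D3(BJ)/def2-SVP, 4.6 eV, is smaller than the gap from the HOMO of partner A to the LUMO of partner B at B3LYP-D3(BJ)/def2-SVP, 5.8 eV. Next, the cost of reaching the saddle point. Split into distortion and interaction, the 25.2 kcal/mol of electronic energy to distort partner A, the 8.3 kcal/mol of electronic energy to distort partner B and the electronic interaction energy of -19.7 kcal/mol between them add up to the barrier of 13.8 kcal/mol in electronic energy above the separated molecules at B3LYP-D3(BJ)/def2-SVP in the gas phase. For the step as a whole, the calculation gives a barrier in enthalpy above the separated molecules at ωB97M-V/def2-TZVP//B3LYP-D3(BJ)/def2-SVP in the gas phase that comes to 20.7 kcal/mol. The blind forecast of 28.0 kcal/mol for the barrier in enthalpy above the separated molecules at ωB97M-V/def2-TZVP//B3LYP-D3(BJ)/def2-SVP in the gas phase came out 7.3 kcal/mol too high. Over the full step comes a -42.6 kcal/mol reaction energy in enthalpy between the separate, relaxed molecules of the two sides at ωB97M-V/def2-TZVP//B3LYP-D3(BJ)/def2-SVP in the gas phase.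

Now the saddle point itself. The path runs in one stage. The optimised structure has C9-C4 at 2.48 Å at the transition state; the forecast of 2.30 Å for C9-C4 came out 0.18 Å too short. The other new bond comes in with C2-O5 at 1.58 Å. The forecast of 1.80 Å for C2-O5 came out 0.22 Å too long. For scale, the path ends with C9-C4 at 1.54 Å at the product end of the path and C2-O5 at 1.37 Å.

A second measure comes next. By bond order is meant the Wiberg bond order in the IAO basis, by charge the IAO charge, at B3LYP-D3(BJ)/def2-SVP. The two new bonds show a C9-C4 bond order of 0.29 at the transition state and a C2-O5 bond order of 0.62. The two old double bonds stand at a C9-C2 bond order of 1.33 and a C4-O5 bond order of 1.37. C9-C4 stands at 30% of its change in bond order, and C2-O5 stands at 58% of its change in bond order. On average the two forming bonds stand at 44% of their change in bond order, with a synchronicity of 0.68 at the transition state. Between the partners, partner B has given up 0.16 e of charge at the transition state and partner A has taken up 0.16 e of charge at the transition state. On where the saddle point stands along the path, the blind forecast that the transition state would be central holds: the saddle point is central.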